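In `CC(C)(C)/[CH:2]=[C:4](/[CH+][CH:7]=[CH2:8])C(F)(F)F>>CC(C)(C)[C@H:2]1[CH2:8][CH+:7]C=[C:4]1C(F)(F)F` one bond is made, C8-C2, and what gives way is the double bond at each end of the open chain: C8-C7 and C4-C2 each drop to a single bond. As drawn, from left to right, this step is a 4 pi electrocyclic ring closure of a pentadienyl cation. The reactant `[CH2:8]=[CH:7][CH+]/[C:4](=[CH:2]/C(C)(C)C)C(F)(F)F` is an open-chain cation with five carbons in a row: C2, C4, an unlabelled carbon, C7 and C8. The formal positive charge stands, as drawn, on the unlabelled carbon, which carries one hydrogen and links C4 to C7. C8 is a terminal methylene carbon, and C7 carries one hydrogen. The substituents stand at the opposite end of the chain. C2 carries one hydrogen and a tert-butyl group; C4 carries a trifluoromethyl group and no hydrogen. The C4-C2 double bond is drawn with the tert-butyl group trans to the cationic carbon and cis to the trifluoromethyl group. The two atoms that join, C2 and C8, are the two ends of the chain, so the substituted end meets the unsubstituted end. In the product `CC(C)(C)[C@H:2]1[CH2:8][CH+:7]C=[C:4]1C(F)(F)F` the new C8-C2 bond closes a five-membered carbocycle. C2 is now a ring carbon with four single bonds, to C8, C4, the tert-butyl group and hydrogen, and it is a stereocentre as drawn; C8 is a ring methylene. A new double bond joins C4 to the formerly cationic carbon, and the formal positive charge is drawn on C7. C4 still bears the trifluoromethyl group. Geometries from B3LYP-D3(BJ)/def2-SVP; on them electronic energies in the gas phase, barriers from the reactant at its lowest located minimum. 10.1 kcal/mol at B3LYP-D3(BJ)/def2-SVP, 10.7 kcal/mol at B3LYP-D3(BJ)/def2-TZVP: this step's barrier moves by +0.6 kcal/mol between the two. The 188 steps of its class computed alike show 0.0 kcal/mol in the median for that change, eight of ten between -0.8 kcal/mol and +0.4 kcal/mol: this step lies over the upper end of that span. A small median move, 0.0 kcal/mol: what counts on a next step of this class computed alike is the allowance, 0.8 kcal/mol around the barrier at B3LYP-D3(BJ)/def2-SVP with the median added: it held in eight of ten or more of these steps. For this step the sum is 10.1 kcal/mol and the barrier at B3LYP-D3(BJ)/def2-TZVP 10.7 kcal/mol: 0.6 kcal/mol apart, within the allowance; the allowance is the longer of the span's two sides, so a step beyond the span's nearer end can still lie within the allowance; taken as it is, the barrier at B3LYP-D3(BJ)/def2-SVP misses that at B3LYP-D3(BJ)/def2-TZVP by 0.6 kcal/mol; this step is one of the 188 steps counted.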